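`C[N-:3][N+:9]#[C:6]c1ccccc1.Cl[C:1]#[CH:7]`

Let us start with the one thing we change: the chlorine on C1 of the alkyne becomes a methyl group, and everything else stays as drawn. Both alkynes meet `C[N-][N+]#Cc1ccccc1`. We put the chloro member on the board, `C[N-:3][N+:9]#[C:6]c1ccccc1.Cl[C:1]#[CH:7]>>C[n:3]1[n:9][c:6](-c2ccccc2)[c:1](Cl)[cH:7]1`, and beside it the methyl member, `C[N-:3][N+:9]#[C:6]c1ccccc1.C[C:1]#[CH:7]>>C[n:3]1[n:9][c:6](-c2ccccc2)[c:1](C)[cH:7]1`.

Let us read the drawing together. The chain N3, N9, C6 carries a methyl group on N3 and a phenyl ring on C6. The alkyne offers C1, which bears the varied group, and C7, which bears a hydrogen. Two bonds form, C6-C1 and N3-C7, and a ring closes through N3, N9, C6, C1 and C7. The varied group sits directly on C1, an atom that gains a bond.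

That leaves us with questions for the board. What does the swap do to the barrier? What does it do at C6-C1, right beside the group, and at N3-C7, across the new ring? And where does each path end?

Before we put up a number, a word on how to take it: unless the sentence names something else, read every energy as electronic energy at ωB97M-V/def2-TZVP on geometries from B3LYP-D3(BJ)/def2-SVP in the gas phase and every barrier as measured from the complex of the two partners. In the calculation, from the methyl member to the chloro member the barrier in electronic energy above the complex of the two partners at ωB97M-V/def2-TZVP//B3LYP-D3(BJ)/def2-SVP in the gas phase goes down by 1.8 kcal/mol, from 14.0 kcal/mol to 12.2 kcal/mol.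

Now we look at the bonds at each transition state; by bond order is meant the Wiberg bond order in the IAO basis, at B3LYP-D3(BJ)/def2-SVP. The group stands on C1. The bond to ask about next is C6-C1, and we keep N3-C7 beside it. How do the two stand in the chloro member? At the transition state of the chloro member, C6-C1 and N3-C7 are about equally far along. We put the question to the methyl member too, and the calculation finds that N3-C7 and C6-C1 are about equally far along at the transition state of the methyl member. Setting the two members side by side, the two members are about the same in the mean share of their change in bond order that the two forming bonds have made, the share of its change in bond order that C6-C1 has made and the share of its change in bond order that N3-C7 has made, all at the transition state.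

How evenly do the bonds change in each? The optimised structures carry a synchronicity of 0.94 at the transition state of the chloro member and a synchronicity of 0.99 at the transition state of the methyl member. And where on the path do these saddle points stand? The transition state is early in both members.

Both paths finish at the closed ring, with the varied group still on C1. For the end of the step, the calculation tells us that the reaction energy in electronic energy between the minima at the two ends of the path at ωB97M-V/def2-TZVP//B3LYP-D3(BJ)/def2-SVP in the gas phase for the chloro member, -114.0 kcal/mol, is lower than that for the methyl member, -106.1 kcal/mol.

We close on the barriers from the method that made the geometries. For the methyl member the calculation comes to a barrier for the methyl member of 12.1 kcal/mol in electronic energy above the complex of the two partners at B3LYP-D3(BJ)/def2-SVP in the gas phase. For the chloro member we read a barrier for the chloro member of 11.3 kcal/mol in electronic energy above the complex of the two partners at B3LYP-D3(BJ)/def2-SVP in the gas phase.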